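`CC(=O)[CH:1]=[N+:6]=[N-:8].C[C:3](C1CC1)=[CH2:4]`

Five atoms make up the ring in which the bonds change: C1, N6 and N8 of the diazo compound `CC(=O)[CH:1]=[N+:6]=[N-:8]`, and C3 and C4 of the alkene `C[C:3](C1CC1)=[CH2:4]`. In the diazo compound C1 carries a hydrogen and the acetyl group, N6 is the inner nitrogen with the positive formal charge, and N8 is the terminal nitrogen with the negative one. In the alkene C3 bears a methyl group and a cyclopropyl group, while C4 is the methylene end.

The product `CC(=O)[C@@H:1]1[N:6]=[N:8][CH2:4][C@@:3]1(C)C1CC1` tells which atoms have to meet. C1-C3 forms and N8-C4 forms, and these two new bonds close a five-membered ring. In the drawing C1-N6 drops to a single bond and C3-C4 drops to a single bond. The acetyl group, the methyl group and the cyclopropyl group keep all their bonds.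

Several things are open. How long are the two new bonds at successive places on the way, and what bond order does each have there? Where on the way does the transition state lie? Do the bonds change in one go or in separate phases? And how high is the barrier?

Two conventions come before any number. Throughout, by bond order is meant the Wiberg bond order in the IAO basis. As for energies, what follows is electronic energy at B3LYP-D3(BJ)/def2-SVP in the gas phase wherever nothing else is named, with each barrier counted from the complex of the two partners.

The place to look on the reactant side of the path is the pair of contacts between the two molecules, the one from C1 to C3 and the one from N8 to C4. The calculation finds that at 26% of the stretch of the path in which the bonds change the electronic energy at B3LYP-D3(BJ)/def2-SVP in the gas phase is 21.5 kcal/mol above the complex of the two partners, with C1-C3 at 2.47 Å (bond order 0.16), N8-C4 at 2.27 Å (0.20).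

Where is the top of the path? According to the computed path, the transition state comes at 43% of the stretch of the path in which the bonds change. Measured on the bonds themselves, judged by how far the bond changes have come, the transition state is early.

What do the same two contacts look like just beyond the top? The things to read are again the two lengths, the two bond orders and the energy. In the calculation, at 51% of the stretch of the path in which the bonds change the electronic energy at B3LYP-D3(BJ)/def2-SVP in the gas phase is 23.9 kcal/mol above the complex of the two partners, with C1-C3 at 2.20 Å (bond order 0.44), N8-C4 at 2.02 Å (0.52).

Where does each new bond reach the middle of its change? For the carbon-carbon contact, C1-C3 is half changed at 54% of the stretch of the path in which the bonds change. For the nitrogen-carbon contact, N8-C4 is half changed at 49% of that stretch.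

Is there one phase of bond change, or are there several? On this the computed path is plain: along the path the bonds change in one stage.

What remains is the height of the climb. The top of the path corresponds to a barrier in electronic energy above the complex of the two partners at B3LYP-D3(BJ)/def2-SVP in the gas phase that comes to 24.7 kcal/mol. A second energy evaluation on the same geometries yields a barrier in electronic energy above the complex of the two partners at ωB97M-V/def2-TZVP//B3LYP-D3(BJ)/def2-SVP in the gas phase that comes to 27.7 kcal/mol.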